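The structures as drawn are `CN(C)C(=O)[C:7](/[CH:2]=[CH:8]\[CH:9]=[CH:4]\C)=[C:5]=O>>CN(C)C(=O)[C:7]1=[CH:2][CH:8]=[CH:9][C@H:4](C)[C:5]1=O`. On the left, C5 is the central carbon of the ketene, bonded to its oxygen and to C7. C7 carries the dimethylamide group as well as the dienyl chain, whose atoms run C2, C8, C9 and C4. C2, C8 and C9 each carry a hydrogen, and the terminal carbon C4 carries a hydrogen and a methyl group. The reacting atoms at the two ends of the new bond are therefore C5, next to the carbon with the amide, and C4, with its methyl group.

As drawn, from left to right, this step is a six-electron ring closure of a dienylketene to a cyclohexa-2,4-dienone.

The product holds a ring of six carbon atoms. The new bond is C5-C4, which closes that ring. C7-C2 and C8-C9 each rise to a double bond, while C5-C7, C2-C8 and C9-C4 each drop to a single bond. The oxygen stays on C5, which ends up as a ring ketone carbon, and C4 ends up as a ring carbon with its methyl group and hydrogen.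

For what comes next, the bond orders are of Wiberg's kind, in the IAO basis and the charges are IAO charges, at B3LYP-D3(BJ)/def2-SVP. Several questions are open at this stage. How long is the new bond at the transition state? How far has it come, and where do the bonds of the chain and the ketene stand at that point? Do the charges at C5 and C4 shift as the two atoms approach? Where between reactant and product does the saddle point lie?

The optimised transition state has a C5-C4 distance of 2.19 Å at the transition state, set against a C5-C4 distance of 1.54 Å at the product end of the path. In bond order, the calculation gives C5-C4 with a bond order of 0.29 at the transition state, and C5-C4 has covered 28% of the way to its product bond order. The bonds drawn double in the reactant stand at C5-C7 with a bond order of 1.41, C2-C8 with a bond order of 1.58 and C9-C4 with a bond order of 1.55. The bonds drawn single there stand at C7-C2 with a bond order of 1.23 and C8-C9 with a bond order of 1.26.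

At the ketene end of the new bond, the calculation has C5 with a charge of 0.44 e at the reactant end of the path and C5 with a charge of 0.37 e at the transition state. At the chain end, it has C4 with a charge of -0.12 e at the reactant end of the path and C4 with a charge of -0.15 e at the transition state.

As for the position of this point, the saddle point is early, and the path has a single stage.

How high is the climb, and where does the step end? For the energies, the level is ωB97M-V/def2-TZVP//B3LYP-D3(BJ)/def2-SVP in the gas phase and the energies are given in enthalpy, unless something else is named; a barrier is counted from the minimum at the reactant end of the path. The calculation gives the step a barrier in enthalpy above the minimum at the reactant end of the path at ωB97M-V/def2-TZVP//B3LYP-D3(BJ)/def2-SVP in the gas phase that comes to 8.9 kcal/mol. Its end point, the ring ketone `C[C@H]1C=CC=C(C(=O)N(C)C)C1=O`, comes with a -25.7 kcal/mol reaction energy in enthalpy between the minima at the two ends of the path at ωB97M-V/def2-TZVP//B3LYP-D3(BJ)/def2-SVP in the gas phase.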